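Start with what the drawing shows: `CO[C:2]1=[CH:1][C:4](=O)[C@@H:7]1Cl>>CO/[C:2]([CH:1]=[C:4]=O)=[CH:7]/Cl`. The reactant holds a ring of four carbons, C1, C2, C4 and C7. C2 carries the methoxy group, C4 carries the carbonyl oxygen, C7 carries the chlorine and one hydrogen, and C1 carries one hydrogen. C7 is bonded to both C2 and C4, so the chlorine-bearing carbon is next to the methoxy-bearing carbon and next to the carbonyl carbon.

What has to change to reach the right-hand side? C4-C7 breaks. C4-C1 rises to a double bond, C2-C7 rises to a double bond, and C1-C2 drops to a single bond. In the product the methoxy group is still on C2, the chlorine is still on C7, the oxygen is still on C4, and the ring is gone. The step drawn here, read from left to right, is an electrocyclic ring opening of a cyclobutenone to a vinylketene.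

A height cannot be read off any of this, and a height quoted with no level attached tells a careful reader very little. So which levels are in hand? The saddle point and the minima on both sides were optimised at B3LYP-D3(BJ)/def2-SVP, while M06-2X/def2-TZVP and ωB97X-D/6-311+G(d,p) are single points on those geometries. Two questions are open. How far does the barrier of this saddle point differ from level to level? And what energy separates the two sides at each level?

One convention needs stating: what follows is electronic energy at B3LYP-D3(BJ)/def2-SVP in the gas phase wherever nothing else is named, with each barrier counted from the reactant at its lowest located minimum. What does a single point do to the barrier? In electronic energy in the gas phase, the change from B3LYP-D3(BJ)/def2-SVP to M06-2X/def2-TZVP//B3LYP-D3(BJ)/def2-SVP raises the barrier, counted from the reactant at its lowest located minimum, by 2.6 kcal/mol. And the other single point? In electronic energy in the gas phase, the change from B3LYP-D3(BJ)/def2-SVP to ωB97X-D/6-311+G(d,p)//B3LYP-D3(BJ)/def2-SVP raises the barrier, counted from the reactant at its lowest located minimum, by 4.8 kcal/mol.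

A shift still leaves the barriers themselves to be named. The saddle point as optimised carries a 29.8 kcal/mol barrier in electronic energy above the reactant at its lowest located minimum at B3LYP-D3(BJ)/def2-SVP in the gas phase. The next single point returns a 32.4 kcal/mol barrier in electronic energy above the reactant at its lowest located minimum at M06-2X/def2-TZVP//B3LYP-D3(BJ)/def2-SVP in the gas phase. The remaining one returns a 34.6 kcal/mol barrier in electronic energy above the reactant at its lowest located minimum at ωB97X-D/6-311+G(d,p)//B3LYP-D3(BJ)/def2-SVP in the gas phase.

The last open question concerns the two ends of the step, `COC1=CC(=O)[C@@H]1Cl` and `CO/C(C=C=O)=C/Cl`. The calculation finds a reaction energy in electronic energy between the separate, relaxed molecules of the two sides at B3LYP-D3(BJ)/def2-SVP in the gas phase that comes to 0.3 kcal/mol. Single points on the two minima bring a reaction energy in electronic energy between the separate, relaxed molecules of the two sides at M06-2X/def2-TZVP//B3LYP-D3(BJ)/def2-SVP in the gas phase that comes to 0.8 kcal/mol. The other set of single points brings a reaction energy in electronic energy between the separate, relaxed molecules of the two sides at ωB97X-D/6-311+G(d,p)//B3LYP-D3(BJ)/def2-SVP in the gas phase that comes to 5.2 kcal/mol.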